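Methyl, ethyl and acyl groups sit on the two nitrogens and the central carbon of the amidine in `CC/[N:9]=[C:8](\C)[N:6](C)[C:5](=O)c1ccoc1>>CC[N:9](/[C:8](C)=[N:6]/C)[C:5](=O)c1ccoc1`. The step drawn here, read from left to right, is a 1,3-shift of an acyl group between the two nitrogens of an amidine. In the reactant, N9 carries an ethyl group and is joined to C8 by a double bond. C8 bears a methyl group and is joined by a single bond to N6. N6 has three neighbours, C8, a methyl carbon and the acyl carbon C5, and it bears no hydrogen. N9 has two neighbours, C8 and the first carbon of the ethyl group. C5 is a carbonyl carbon: it is double-bonded to its oxygen and joined directly to a furan ring, a five-membered ring of four carbons and one oxygen. The point of attachment is a ring carbon with one further ring carbon between it and the ring oxygen. In the reactant the atoms N9, C8, N6 and C5 form an open chain, with C5 at one end and N9 at the other. Both sides of the reaction hold the same atoms, and no hydrogen changes place. The C5-N9 bond forms and the C5-N6 bond breaks. The N6-C8 bond rises to a double bond, and the C8-N9 bond drops to a single bond. C5 keeps its oxygen and its furan ring, so the acyl group shifts as a whole. In the product, N9 bears the ethyl group, the acyl group and C8, while N6 bears its methyl group and a double bond to C8. The geometries come from B3LYP-D3(BJ)/def2-SVP; the barriers, electronic energies in the gas phase, count from the reactant at its lowest located minimum. Between M06-2X/def2-TZVP and ωB97M-V/def2-TZVP this step's barrier moves by -1.9 kcal/mol: from 32.0 kcal/mol to 30.1 kcal/mol. Among the 51 steps of its class computed alike the median move is -1.7 kcal/mol; between -2.0 kcal/mol and -1.3 kcal/mol lie eight of ten: this step lies inside that span. For a next step of this class computed alike: add the class's median to the barrier at M06-2X/def2-TZVP and allow for 0.4 kcal/mol: in eight of ten or more of these steps the sum lay that near the barrier at ωB97M-V/def2-TZVP. For this step too the sum came within the allowance: 30.3 kcal/mol, 0.2 kcal/mol from its barrier at ωB97M-V/def2-TZVP; with nothing added the two barriers lie 1.9 kcal/mol apart; this step is one of the 51 steps counted.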